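The forecaster's first thought, as I retell it: the forecaster pictured one joint loss of dihydrogen from the primary alcohol end of the molecule. I start from the same place. The molecule is `O=C(CO)CCO`, with labels `O=C(CO)C[CH2:6][OH:8]`. C6 carries H6. O8 carries H8. C6 and O8 are bonded to each other. The products are `[H][H]` and `O=CCC(=O)CO`.

I commit to the bond list. C6-H6 breaks. O8-H8 breaks. H8-H6 forms. O8-C6 rises to a double bond. The reacting atoms C6, H6, H8 and O8 close a ring of four atoms at the transition state.

Now the forecaster's argument. The forecaster reasoned that the two hydrogens would have to approach each other across a small ring while both of their old bonds stretch. It reasoned that no group in that ring could stabilise the charge separation that would develop there. The barrier was therefore expected to be very high. The rest of the chain came next. The forecaster judged the ketone and its hydroxymethyl group too remote to take part directly. It thought that a slight pull on the electrons from that side would make H6 a little poorer as a hydride and should leave the barrier about where it was. The forecaster concluded that the barrier should sit close to that of a simple primary alcohol losing hydrogen. For the geometry, the forecaster pictured a saddle point roughly midway along the path. It expected both old bonds to be stretched there, and it guessed that the carbon-hydrogen bond would be stretched by the greater fraction. The position it committed to would be central.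

I turn to the calculation, geometry to begin with. I take the carbon side. The reactant minimum has a C6-H6 distance of 1.11 Å at the reactant end of the path. The optimised saddle point has a C6-H6 distance of 1.47 Å at the transition state. The forecast of 1.55 Å for C6-H6 is 0.08 Å longer than the calculated value and counts as a hit.

Then the oxygen side. I find an O8-H8 distance of 0.97 Å at the reactant end of the path. At the top of the path stands an O8-H8 distance of 1.39 Å at the transition state. On this bond, the forecast of 1.25 Å for O8-H8 is 0.14 Å shorter than the calculated value and counts as a hit. The guess that the carbon-hydrogen bond would be stretched by the greater fraction does not hold, though: O8-H8 is stretched more.

The new contact is next. The two hydrogens show an H8-H6 distance of 1.01 Å, and the path ends with an H8-H6 distance of 0.76 Å at the product end of the path. The mode that carries the system over the top has a single imaginary frequency of 2191i cm-1.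

Now I need an energy, and a convention comes with it: what follows is electronic energy at B3LYP-D3(BJ)/def2-SVP in the gas phase wherever nothing else is named, with each barrier counted from the minimum at the reactant end of the path. The climb to the four-atom ring comes out as a barrier in electronic energy above the minimum at the reactant end of the path at B3LYP-D3(BJ)/def2-SVP in the gas phase that comes to 89.7 kcal/mol. The blind forecast of 85.0 kcal/mol for the barrier in electronic energy above the minimum at the reactant end of the path at B3LYP-D3(BJ)/def2-SVP in the gas phase lies 4.7 kcal/mol under the calculated value.

One question is left: how far have the bonds come at the top? A definition is needed for that: by bond order is meant the Wiberg bond order in the IAO basis, by charge the IAO charge. I go bond by bond. O8-H8 has covered 80% of the way to its product bond order at the transition state. C6-H6 has covered 59% of the way to its product bond order. H8-H6 has covered 27% of the way to its product bond order. Over the set, the three forming and breaking bonds have made 55% of their change in bond order on average. As for where the saddle point lies on the path, the blind forecast that the transition state would be central holds: the saddle point is central.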